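How high is the barrier of this step, and how far apart do the two reacting carbons sit at the saddle point?

Look at the drawing: `N1(CCN(c2cc3c(cc2F)c(c(-c2nc4n(c(-c5ccc(OC)c(OC[CH:6]=[CH2:1])[c:9]5)cs4)n2)cn3CC)=O)CC1)C>>c1(c2c(cc(c(c2)F)N2CCN(C)CC2)n(CC)cc1-c1nn2c(csc2n1)-c1ccc(c2OC[CH:6][CH2:1][c:9]12)OC)=O`. C9 is the ring carbon that carries the radical. One of its neighbours in the ring bears the allyloxy oxygen, and the other bears the fused heterocycle. The methoxy group stands on the next ring carbon past the allyloxy carbon. The allyl group holds the double bond C1-C6, with C1 as its methylene end.

The drawing shows a closure of a six-membered ring by an aryl radical at an allyl group. The new bond C1-C9 forms, and C1-C6 falls to a single bond.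

The forecaster reasoned that an aryl radical would be very reactive and that the closure would release much energy. It expected an early transition state. It argued that the short link through oxygen would make a good angle of attack on C9 costly. It thought that the fused heterocycle would add a slight penalty. The forecaster assumed that freezing the rotations of the allyl chain would cost entropy and add to the free energy. The forecaster expected the forming C1-C9 bond to be long because the transition state should be early.

Now the geometry. The double bond in the reactant shows C1-C6 measuring 1.32 Å at the reactant end. In the calculation, the transition state has C1-C9 of length 2.33 Å in the transition structure beside C1-C6 measuring 1.34 Å at the saddle point. The forecast of 2.29 Å for C1-C9 ended up 0.04 Å too short.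

A neural network potential named OrbMol v2 provided both energies and geometries. For the energies, gas-phase free energy (298 K, 1 atm, low modes treated after Grimme) is meant, measured from the reactant-side minimum. This closure has a barrier of 5.5 kcal/mol. The blind forecast of 8.5 kcal/mol for the barrier turned out 3.0 kcal/mol too high. The barrier comes from one initial conformer.

Where does the step finish? Its balance is a reaction energy of -37.3 kcal/mol from the first minimum to the last. The potential stands in for ωB97M-V in def2-TZVPD.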